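What happens when `C#[N+][NH-]` meets `C=C(COC)C(=O)OC`: which atoms join, and how high is the barrier each way?

Let us begin with what the two structures allow, and read them slowly. The same two molecules stand at the start of both paths, and the paths differ in which end of one meets which end of the other. With labels on, the molecule with the formal charges is `[CH:3]#[N+:2][NH-:8]`. Its chain has three heavy atoms: C3 at one end, with one hydrogen and a triple bond to N2; N2 in the middle, with the positive charge; and N8 at the other end, with one hydrogen and the negative charge. The other molecule is `COC[C:6](C(=O)OC)=[CH2:7]`. Its double bond joins C6 and C7. C6 carries two groups, the ester group and the methoxymethyl group, and C7 is a methylene end. So the two ends of the chain, C3 and N8, have to reach the two ends of the double bond, and there are two ways to pair them.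

In the substituted carbon at carbon path, C3-C6 and N8-C7 form: `[CH:3]#[N+:2][NH-:8].COC[C:6](C(=O)OC)=[CH2:7]>>COC[C@:6]1(C(=O)OC)[CH:3]=[N:2][NH:8][CH2:7]1`. The carbon that holds both groups ends up bonded to C3. In the substituted carbon at nitrogen path, C3-C7 and N8-C6 form: `[CH:3]#[N+:2][NH-:8].COC[C:6](C(=O)OC)=[CH2:7]>>COC[C@:6]1(C(=O)OC)[NH:8][N:2]=[CH:3][CH2:7]1`. Here that carbon ends up bonded to N8. Either way two bonds form and a five-membered ring closes, N2-C3 drops from a triple to a double bond, and C6-C7 drops to a single bond.

Three questions stay open. How far have the new bonds come at each transition state? What barrier does each path have? And what sets the two transition states apart?

We follow the new bonds by bond order, and the bond orders are of Wiberg's kind, in the IAO basis, at B3LYP-D3(BJ)/def2-SVP. On the substituted carbon at carbon path the reacting atoms C3, N2, N8, C7 and C6 form a ring of five atoms at the transition state, with the ester carbonyl group s-trans to the C6-C7 double bond. Of the two new bonds, C3-C6 has covered 21% of the way to its product bond order at the transition state of the substituted carbon at carbon path, and N8-C7 has covered 28% of the way to its product bond order. On average the two forming bonds stand at 25% of their change in bond order.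

Now the other pairing. Its ring of five reacting atoms is C3, N2, N8, C6 and C7, with the ester carbonyl group again s-trans. The two new bonds are C3-C7 and N8-C6: C3-C7 has covered 25% of the way to its product bond order at the transition state of the substituted carbon at nitrogen path, and N8-C6 has covered 15% of the way to its product bond order. On average the two forming bonds stand at 20% of their change in bond order.

Energies come next, and one convention serves for them: barriers are counted from the separated molecules; unless something else is named they are given in electronic energy, in the gas phase, at ωB97M-V/def2-TZVP//B3LYP-D3(BJ)/def2-SVP. Placing the two saddle points on one scale, from the substituted carbon at carbon path to the substituted carbon at nitrogen path the barrier in electronic energy above the separated molecules at ωB97M-V/def2-TZVP//B3LYP-D3(BJ)/def2-SVP in the gas phase goes down by 1.5 kcal/mol, from 5.3 kcal/mol to 3.8 kcal/mol. The substituted carbon at nitrogen path is favoured over the substituted carbon at carbon path, of the paths computed.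

Where do the two transition states stand between the starting molecules and the rings? The transition state is early in both paths.

And the rings themselves? The ring with C6 bonded to C3 and the ring with C6 bonded to N8 are different molecules, each with its own reaction energy: the reaction energy in electronic energy between the separate, relaxed molecules of the two sides at ωB97M-V/def2-TZVP//B3LYP-D3(BJ)/def2-SVP in the gas phase on the substituted carbon at carbon path, -66.7 kcal/mol, is higher than that on the substituted carbon at nitrogen path, -68.8 kcal/mol.

How even is the growth of the two new bonds at each transition state? The synchronicity at the transition state of the substituted carbon at nitrogen path, 0.74, is smaller than that at the transition state of the substituted carbon at carbon path, 0.85.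

Finally, set that gap in the barriers beside a second pair of barriers: the barrier in electronic energy above the separated molecules at B3LYP-D3(BJ)/def2-SVP in the gas phase on the substituted carbon at nitrogen path, 0.2 kcal/mol, is lower than that on the substituted carbon at carbon path, 2.2 kcal/mol.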